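`C[C:9](C)([C:8](=O)O)[C@:4](N)(O)[CH3:1]`

Begin with the ring of four reacting atoms at the saddle point, C1, C4, C9 and C8, and with the reaction drawn in full: `C[C:9](C)([C:8](=O)O)[C@:4](N)(O)[CH3:1]>>C[C:9](C)=[C:4](N)O.O=[C:8](O)[CH3:1]`. In this step a carbon-carbon bond forms, two carbon-carbon bonds break and a carbon-carbon single bond becomes a double bond; the steps of its class, steps that start from one molecule, taken from two public data sets and computed anew, all share this pattern of bonds between the same elements. The class takes in which changing bonds share an atom and leaves out all else in a structure; in size the members go up to 10 non-hydrogen atoms.

What do you have on the left? A single molecule, `C[C:9](C)([C:8](=O)O)[C@:4](N)(O)[CH3:1]`, whose backbone is the bond between C4 and C9. What sits on C4? Four different groups: the methyl carbon C1, an amino group, a hydroxyl group and C9, and the drawing marks C4 as a stereocentre. And on C9? Two methyl groups, along with C4 and C8. C8 is the carbon of a carboxylic acid group, with its doubly bonded oxygen and its hydroxyl group. You can see that C1 and C8 share no bond in the reactant: they stand on the neighbouring carbons C4 and C9.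

Which bonds change? Start with the methyl carbon: C4-C1 breaks and C1-C8 forms, a new bond from C1 to the acid carbon. In the same step C9-C8 breaks, and C4-C9 rises to a double bond. The step ends in two molecules. What is new in `C[C:9](C)=[C:4](N)O`? Its carbon-carbon double bond, with the amino and hydroxyl groups on C4 and the two methyl groups on C9. And in `[CH3:1][C:8](=O)O`, acetic acid? C8 now bears C1 as its methyl group.

In this class one molecule passes through the saddle point; level, geometries and harmonic frequencies: B3LYP-D3(BJ)/def2-SVP, gas phase; both barriers count from the minimum at the reactant end of the path. Vibrations keep half a quantum each even at absolute zero: the zero-point energy; its change on the way to the saddle point goes into the barrier. This step's barrier is 73.6 kcal/mol in electronic energy and 70.3 kcal/mol with zero-point energy: a correction of -3.3 kcal/mol. Four in five of 406 counted steps of the class show a correction from -3.8 kcal/mol to -2.0 kcal/mol, median -2.8 kcal/mol; this step's correction lies inside that range. The rule to carry over: electronic barrier less 2.8 kcal/mol gives the barrier with zero-point energy, within 1.0 kcal/mol for at least four in five counted steps. The rule's answer for this step is 70.8 kcal/mol, the calculated barrier 70.3 kcal/mol; they part by 0.5 kcal/mol: inside the margin.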